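Question: what is the barrier of the step below, and how does its number depend on the way the energy is calculated?

As drawn, the step is `C[C:5](=[O:2])/[CH:7]=[C:4](/c1ccccn1)[CH3:9]>>C/[C:5]([OH:2])=[CH:7]/[C:4](c1ccccn1)=[CH2:9]`. The carbonyl carbon C5 carries a methyl group and the oxygen O2, and its neighbour C7 bears one hydrogen. C7 is double-bonded to C4. C4 carries two groups: a pyridine ring, attached through the ring carbon next to the nitrogen, and the methyl carbon C9, which holds H9. The step drawn here, read from left to right, is a [1,5] sigmatropic shift of hydrogen from a methyl group, cis to the carbonyl group, to the oxygen of an enone or enal, giving a dienol. The bond H9-O2 forms and H9-C9 breaks. Along the chain, C9-C4 rises to a double bond, C4-C7 drops to a single bond, C7-C5 rises to a double bond and C5-O2 drops to a single bond.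

Three things are open. How high does the saddle point stand above the reactant? Does that figure change when the same geometries receive their energies from another method? And where does the step end?

The setting, unless another is named: electronic energy, ωB97M-V/def2-TZVP//B3LYP-D3(BJ)/def2-SVP, the gas phase; a barrier is measured from the reactant at its lowest located minimum. Between the two ends, the calculation finds a saddle point with a barrier of 30.4 kcal/mol above the reactant at its lowest located minimum, in electronic energy at ωB97M-V/def2-TZVP//B3LYP-D3(BJ)/def2-SVP in the gas phase.

From here on the geometries stay fixed, and the method of the energy changes. With the saddle point and the minima on both sides kept as optimised at B3LYP-D3(BJ)/def2-SVP, the barrier in electronic energy above the reactant at its lowest located minimum in the gas phase comes to 28.1 kcal/mol at B3LYP-D3(BJ)/def2-SVP, 31.6 kcal/mol at B3LYP-D3(BJ)/6-31G(d), 30.9 kcal/mol at ωB97X-D/6-311+G(d,p), 30.8 kcal/mol at ωB97X-D/def2-TZVP and 30.4 kcal/mol at ωB97M-V/def2-TZVP.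

How far does each figure stand from the one at the level of the geometry? With B3LYP-D3(BJ)/def2-SVP as the reference, B3LYP-D3(BJ)/6-31G(d)//B3LYP-D3(BJ)/def2-SVP gives a barrier, counted from the reactant at its lowest located minimum, that is 3.5 kcal/mol higher, in electronic energy in the gas phase. Next, with B3LYP-D3(BJ)/def2-SVP as the reference, ωB97X-D/6-311+G(d,p)//B3LYP-D3(BJ)/def2-SVP gives a barrier, counted from the reactant at its lowest located minimum, that is 2.8 kcal/mol higher, in electronic energy in the gas phase. In the same comparison, with B3LYP-D3(BJ)/def2-SVP as the reference, ωB97X-D/def2-TZVP//B3LYP-D3(BJ)/def2-SVP gives a barrier, counted from the reactant at its lowest located minimum, that is 2.7 kcal/mol higher, in electronic energy in the gas phase.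

What does a continuum medium do to the same step? At B3LYP-D3(BJ)/def2-SVP, in electronic energy, a conductor-like polarizable continuum model of toluene in place of the gas phase moves the barrier, counted from the reactant at its lowest located minimum, by 0.5 kcal/mol, which counts as about the same. Next, at B3LYP-D3(BJ)/def2-SVP, in electronic energy, the SMD (solvation model based on density) continuum model of toluene in place of the gas phase moves the barrier, counted from the reactant at its lowest located minimum, by 0.5 kcal/mol, which counts as about the same. Finally, at B3LYP-D3(BJ)/def2-SVP, in electronic energy, the SMD (solvation model based on density) continuum model of acetonitrile in place of the gas phase moves the barrier, counted from the reactant at its lowest located minimum, by 0.9 kcal/mol, which counts as about the same.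

The step leads to the dienol `[CH2:9]=[C:4](/[CH:7]=[C:5](/C)[OH:2])c1ccccn1`, with its new hydroxyl group on C5 and a methylene end at C9. The step has a reaction energy between the minima at the two ends of the path, in electronic energy at ωB97M-V/def2-TZVP//B3LYP-D3(BJ)/def2-SVP in the gas phase that comes to 11.2 kcal/mol. The path shows a reaction energy between the minima at the two ends of the path, in electronic energy at B3LYP-D3(BJ)/def2-SVP in the gas phase that comes to 12.8 kcal/mol.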